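Looking at the two drawings on the board, the forecaster thought at once of a ketene closing a four-membered ring with an enol ether. Let us fix the names so that we all speak the same language: partner A is `O=[C:8]=[CH:6]C(F)(F)F`, which bears C6 and C8, and partner B is `[CH2:4]=[CH:9]OCC`, which bears C4 and C9. In the product, C6, C8, C4 and C9 make up a cyclobutanone ring, with the trifluoromethyl group on C6 and the ethoxy group on C9. The bonds C8-C4 and C6-C9 are the new bonds.

We retell the reasoning briefly. The forecaster reasoned that the ethoxy group would push electron density toward C4 and leave C9 to carry positive character. It reasoned that the trifluoromethyl group would make C8 strongly electrophilic and would steady the negative charge growing on C6 and on the oxygen. The forecaster concluded that the attack of C4 on C8 should run ahead of the closure between C6 and C9. It expected C8-C4 to be moderately advanced at the saddle point, and it expected C6-C9 to remain long there, since the ring should shut only afterwards. The forecaster judged the two molecules to be a good electronic match, so the barrier should be low for an addition of this type. With one bond partly made, the other scarcely started and a ring formation that should release energy, the forecaster pictured an early transition state.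

Now we go through the calculation, geometry to begin with. For the bond between the ketene's terminal carbon and the carbon that bears the ethoxy group, the optimised saddle point has a C6-C9 distance of 2.62 Å at the transition state. On that distance, the forecast of 2.65 Å for C6-C9 was 0.03 Å too long, which counts as a hit. By the end of the path we find a C6-C9 distance of 1.57 Å at the product end of the path.

Next we look at the other new bond, where the saddle point shows a C8-C4 distance of 1.72 Å at the transition state. The forecast of 1.95 Å for C8-C4 was 0.23 Å too long. The ring, once closed, has a C8-C4 distance of 1.52 Å at the product end of the path.

Which way do the electrons go between the two molecules? We can read the frontier orbitals of the separate molecules: the gap from the HOMO of partner B to the LUMO of partner A at B3LYP-D3(BJ)/def2-SVP, 4.1 eV, is smaller than the gap from the HOMO of partner A to the LUMO of partner B at B3LYP-D3(BJ)/def2-SVP, 8.4 eV. Before we speak of charges and bond orders, a word on what they mean: charges are IAO charges and bond orders are Wiberg bond orders in the IAO basis, at B3LYP-D3(BJ)/def2-SVP. At the saddle point, partner B has given up 0.43 e of charge at the transition state.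

How high is the climb? We need a convention for the energies: what follows is electronic energy at ωB97M-V/def2-TZVP on geometries from B3LYP-D3(BJ)/def2-SVP in the gas phase wherever nothing else is named, with each barrier counted from the separated molecules. We can split the climb at the level of the geometry into what it costs to bend each molecule and what they get back from each other. On the cost side, the electronic distortion energy of partner A at B3LYP-D3(BJ)/def2-SVP in the gas phase, 31.7 kcal/mol, is larger than that of partner B, 15.4 kcal/mol. Against this the calculation sets an electronic interaction energy of -36.0 kcal/mol between the two distorted partners at the transition state at B3LYP-D3(BJ)/def2-SVP in the gas phase. At that level the result is an 11.0 kcal/mol barrier in electronic energy above the separated molecules at B3LYP-D3(BJ)/def2-SVP in the gas phase. With the functional of our convention we obtain a 16.7 kcal/mol barrier in electronic energy above the separated molecules at ωB97M-V/def2-TZVP//B3LYP-D3(BJ)/def2-SVP in the gas phase. Regarding the height, then, the blind forecast of 10.0 kcal/mol for the barrier in electronic energy above the separated molecules at ωB97M-V/def2-TZVP//B3LYP-D3(BJ)/def2-SVP in the gas phase was 6.7 kcal/mol too low. For the whole step we also have a reaction energy in electronic energy between the separate, relaxed molecules of the two sides at ωB97M-V/def2-TZVP//B3LYP-D3(BJ)/def2-SVP in the gas phase that comes to -26.7 kcal/mol.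

What remains is the place of the saddle point along the path, and for that we take the bond orders. In the computed structure, C8-C4 stands at 68% of its change in bond order at the transition state. For its companion, C6-C9 stands at 19% of its change in bond order. Across the pair, on average the two forming bonds stand at 43% of their change in bond order. As to where that puts the saddle point, the blind forecast that the transition state would be early does not hold: the transition state is central.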